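Which bonds have to be made and broken in the step `FC(F)(F)[C:8]#[N+:7][S-:5].C[C:1](C)=[N:3]CC#N>>C[C:1]1(C)[S:5][N:7]=[C:8](C(F)(F)F)[N:3]1CC#N`, and what is each molecule on its two sides?

As drawn, from left to right, this step is a 1,3-dipolar cycloaddition of a nitrile sulfide to an imine.

The bonds to be made are C8-N3, from the carbon end of the nitrile sulfide to the imine nitrogen, and S5-C1, from the sulfur end of the nitrile sulfide to the imine carbon. C8-N7 is a triple bond in the nitrile sulfide and drops to a double bond. N3-C1 is a double bond in the imine and drops to a single bond. Neither of these two is broken outright, and no atom leaves either molecule.

The left side holds two molecules. The nitrile sulfide `FC(F)(F)[C:8]#[N+:7][S-:5]` has its reacting atoms in the chain C8, N7, S5, with a formal positive charge on N7 and a formal negative charge on S5. The trifluoromethyl group stands on C8. The imine `C[C:1](C)=[N:3]CC#N` has its reacting atoms at the two ends of its double bond: C1 carries two methyl groups, and N3 carries a methylene group bearing the cyano group.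

The right side holds one molecule, `CC1(C)SN=C(C(F)(F)F)N1CC#N`, with a five-membered ring of one sulfur, two nitrogen and two carbon atoms. It carries no formal charge.

Throughout this class two molecules become one; for both reaction energies the reactant side's energy is taken off the product side's: a difference between the separate, relaxed molecules of the two sides; energies, geometries and harmonic frequencies alike come from B3LYP-D3(BJ)/def2-SVP, gas phase. A correction of +3.8 kcal/mol leads from this step's reaction energy of -48.6 kcal/mol in electronic energy to -44.8 kcal/mol with zero-point energy. The correction is a change in zero-point energy, the energy that every vibration keeps even at absolute zero: two molecules end as one, so free motion has turned into further vibrations, and the product side holds more zero-point energy. Leaving the class aside and counting all 22,029 computed steps in which two molecules become one, none larger than 28 non-hydrogen atoms, the correction has a median of +4.5 kcal/mol, and four in five lie between +3.4 kcal/mol and +5.6 kcal/mol; for a similar step of a class not counted here: add 4.5 kcal/mol to its electronic reaction energy; margin 1.1 kcal/mol. That count is mostly of cycloadditions, though, and a whole class of any kind can lie outside its margin. In this class by itself 69 steps are counted: a median correction of +3.9 kcal/mol, with four in five from +3.4 kcal/mol to +4.7 kcal/mol; this step lies inside that range. The finer rule puts the reaction energy with zero-point energy of a further step of the class at its electronic reaction energy plus 3.9 kcal/mol, margin 0.8 kcal/mol, that range's farthest reach from its median; it is the correction's spread that the margin measures: how accurate the reaction energy is at this level is another matter. Here the rule by the count of molecules yields -44.1 kcal/mol and the calculation -44.8 kcal/mol: a gap of 0.7 kcal/mol, inside that rule's margin of 1.1 kcal/mol. By the class's median, -48.6 kcal/mol plus 3.9 kcal/mol, the estimate for this step is -44.7 kcal/mol: a gap of 0.1 kcal/mol to the computed -44.8 kcal/mol, inside the class's margin of 0.8 kcal/mol; of the two the class's rule lands nearer.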